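Start with what sits where on the drawing. In `CC(C)(C)[CH:6]=[C:9]=O` the carbon C6 carries a tert-butyl group and one hydrogen, and it is double-bonded to C9, which also carries a doubly bonded oxygen. In `CC(C)[CH:2]=[O:7]` the carbon C2 carries an isopropyl group and one hydrogen, and it is double-bonded to the aldehyde oxygen O7. So C6 and C2 each bring one branched alkyl group into the reaction, and C9 brings none. Two bonds form, C6-C2 and C9-O7, while C6-C9 and C2-O7 each drop to a single bond. The other oxygen stays on C9 as a carbonyl group. That gives `CC(C)[C@@H]1OC(=O)[C@H]1C(C)(C)C`, whose four-membered ring holds three carbons and one oxygen, with the tert-butyl and isopropyl groups on neighbouring ring carbons.

From these structures one would expect C9 to be the strongly electrophilic site, and O7 should be the natural nucleophile. The forecaster reasoned that O7 would attack C9 and that C6-C2 would close only after considerable charge had shifted. The forecaster pictured C9-O7 as changing ahead of C6-C2 on the path. It expected one transition state, with the two bonds forming in two distinct stages. The forecaster concluded that the transition state would lie central on the path. The forecaster argued that no catalyst or polar medium would be on hand to stabilise the charge building up, and that alkyl groups would give the negative charge on the ketene part poor support. The forecaster assumed that this charge would set the height of the barrier.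

Now the calculation, and a walk along the path from the reactant end to the product end. Energies are given in electronic energy at B3LYP-D3(BJ)/def2-SVP in the gas phase, unless something else is named, and a barrier is counted from the complex of the two partners. Charges are IAO charges and bond orders are Wiberg bond orders in the IAO basis. Where on that path does the transition state lie? The transition state lies at 35% of the stretch of the path in which the bonds change. The blind forecast that the transition state would be central does not hold: judged by how far the bond changes have come, the transition state is early. What deserves a look at that spot are the two new contacts between the partners: at 35% of the stretch of the path in which the bonds change the electronic energy at B3LYP-D3(BJ)/def2-SVP in the gas phase is 23.3 kcal/mol above the complex of the two partners, with C6-C2 at 2.37 Å (bond order 0.30), C9-O7 at 1.75 Å (0.47). The price of reaching this structure is a barrier in electronic energy above the complex of the two partners at B3LYP-D3(BJ)/def2-SVP in the gas phase that comes to 23.3 kcal/mol. Right beside it belongs a second figure, a barrier in electronic energy above the complex of the two partners at ωB97M-V/def2-TZVP//B3LYP-D3(BJ)/def2-SVP in the gas phase that comes to 25.8 kcal/mol. As for the height of the climb, the blind forecast of 28.0 kcal/mol for the barrier in electronic energy above the complex of the two partners at B3LYP-D3(BJ)/def2-SVP in the gas phase was 4.7 kcal/mol too high.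

Past the saddle point, the thing to watch is the same pair of bonds on their way into the ring. Next comes a point on the product side: at 76% of the stretch of the path in which the bonds change the electronic energy at B3LYP-D3(BJ)/def2-SVP in the gas phase is 3.5 kcal/mol above the complex of the two partners, with C6-C2 at 1.84 Å (bond order 0.84), C9-O7 at 1.40 Å (0.95). For the shape of the whole path, the blind forecast that the path would run in two stages does not hold: the path has a single stage. Do the two new bonds change together or one after the other? C9-O7 reaches half of its change at 38% of the stretch of the path in which the bonds change, and C6-C2 reaches half of its change at 45% of that stretch. The blind forecast that C9-O7 would change before C6-C2 along the path has the numbers leaning its way: they put C9-O7 ahead, though not by enough on every measure for a firm call.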